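`O=C(C(F)(F)F)/[C:3]([CH3:4])=[CH:8]/[CH:7]=[O:5]`

We have two bonds to settle on the board, H4-C4, which breaks, and H4-O5, which forms, in the step `O=C(C(F)(F)F)/[C:3]([CH3:4])=[CH:8]/[CH:7]=[O:5]>>O=C(C(F)(F)F)[C:3](=[CH2:4])/[CH:8]=[CH:7]\[OH:5]`. Let us read the left side slowly. C3 carries the methyl carbon C4 and a carbonyl group bearing the trifluoromethyl group; C3 is double-bonded to C8, C8 is joined to C7, and C7 carries the carbonyl oxygen O5. H4 has to travel from C4 to O5. On the right side, C4-C3 rises to a double bond and C8-C7 rises to a double bond, while C3-C8 drops to a single bond and C7-O5 drops to a single bond. The step drawn here, read from left to right, is a [1,5] sigmatropic shift of hydrogen from a methyl group, cis to the carbonyl group, to the oxygen of an enone or enal, giving a dienol.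

The saddle point and the minima on both sides are optimised at B3LYP-D3(BJ)/def2-SVP, and each further level we bring in is a single point on those geometries. How high is this saddle point above the reactant? What reaction energy goes with it? And how far do these two numbers differ from one level to the next?

We write one line at the top of the board: the setting, unless another is named: electronic energy, B3LYP-D3(BJ)/def2-SVP, the gas phase, with a barrier measured from the reactant at its lowest located minimum. The calculation gives a 28.2 kcal/mol barrier at B3LYP-D3(BJ)/def2-SVP in the gas phase, in electronic energy, above the reactant at its lowest located minimum. Beside it we note a 2.5 kcal/mol reaction energy at B3LYP-D3(BJ)/def2-SVP in the gas phase, in electronic energy, between the reactant and the product, each at its lowest located minimum.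

We start with the functional of the geometries and take the dispersion term away. This column of the board holds a 28.4 kcal/mol barrier at B3LYP/def2-SVP//B3LYP-D3(BJ)/def2-SVP in the gas phase, in electronic energy, above the reactant at its lowest located minimum. Next to it stands a 2.7 kcal/mol reaction energy at B3LYP/def2-SVP//B3LYP-D3(BJ)/def2-SVP in the gas phase, in electronic energy, between the reactant and the product, each at its lowest located minimum. What does the dispersion term itself do to this barrier? At B3LYP-D3(BJ)/def2-SVP, in electronic energy, the D3(BJ) dispersion term moves the barrier, counted from the reactant at its lowest located minimum, by 0.2 kcal/mol: the two values count as about the same.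

Now we put the dispersion term back, keep the functional and swap the basis set. What does that single point give? We find a 31.8 kcal/mol barrier at B3LYP-D3(BJ)/6-31G(d)//B3LYP-D3(BJ)/def2-SVP in the gas phase, in electronic energy, above the reactant at its lowest located minimum. With it comes a 7.3 kcal/mol reaction energy at B3LYP-D3(BJ)/6-31G(d)//B3LYP-D3(BJ)/def2-SVP in the gas phase, in electronic energy, between the reactant and the product, each at its lowest located minimum. Going from B3LYP-D3(BJ)/def2-SVP to B3LYP-D3(BJ)/6-31G(d)//B3LYP-D3(BJ)/def2-SVP, in electronic energy in the gas phase, raises the barrier, counted from the reactant at its lowest located minimum, by 3.6 kcal/mol.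

We return to the first basis set and try another functional. The saddle point now stands at a 26.5 kcal/mol barrier at PBE0-D3(BJ)/def2-SVP//B3LYP-D3(BJ)/def2-SVP in the gas phase, in electronic energy, above the reactant at its lowest located minimum. The other end of the step carries a 2.0 kcal/mol reaction energy at PBE0-D3(BJ)/def2-SVP//B3LYP-D3(BJ)/def2-SVP in the gas phase, in electronic energy, between the reactant and the product, each at its lowest located minimum. Going from B3LYP-D3(BJ)/def2-SVP to PBE0-D3(BJ)/def2-SVP//B3LYP-D3(BJ)/def2-SVP, in electronic energy in the gas phase, lowers the barrier, counted from the reactant at its lowest located minimum, by 1.7 kcal/mol.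

A third functional on that same basis set is ωB97X-D/def2-SVP. Here we write down a 30.3 kcal/mol barrier at ωB97X-D/def2-SVP//B3LYP-D3(BJ)/def2-SVP in the gas phase, in electronic energy, above the reactant at its lowest located minimum. Under it goes a 4.1 kcal/mol reaction energy at ωB97X-D/def2-SVP//B3LYP-D3(BJ)/def2-SVP in the gas phase, in electronic energy, between the reactant and the product, each at its lowest located minimum. Going from B3LYP-D3(BJ)/def2-SVP to ωB97X-D/def2-SVP//B3LYP-D3(BJ)/def2-SVP, in electronic energy in the gas phase, raises the barrier, counted from the reactant at its lowest located minimum, by 2.1 kcal/mol.

The final column, ωB97M-V/def2-TZVP, brings another functional and another basis set at once. Its single point gives a 31.3 kcal/mol barrier at ωB97M-V/def2-TZVP//B3LYP-D3(BJ)/def2-SVP in the gas phase, in electronic energy, above the reactant at its lowest located minimum. We add a 4.6 kcal/mol reaction energy at ωB97M-V/def2-TZVP//B3LYP-D3(BJ)/def2-SVP in the gas phase, in electronic energy, between the reactant and the product, each at its lowest located minimum. Going from B3LYP-D3(BJ)/def2-SVP to ωB97M-V/def2-TZVP//B3LYP-D3(BJ)/def2-SVP, in electronic energy in the gas phase, raises the barrier, counted from the reactant at its lowest located minimum, by 3.1 kcal/mol.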